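The bonds to be made and broken lie in the step `C[CH:3]([C-:7]=[NH2+:2])[C:9](=O)O>>C/[CH:3]=[C:7](\[C:9](=O)O)[NH2:2]`: C9-C7 forms and C9-C3 breaks. A class here gathers steps in which the same bonds change; in this step a carbon-carbon bond forms, a carbon-carbon bond breaks, a carbon-carbon single bond becomes a double bond and a carbon-nitrogen double bond becomes a single bond; its fellow members are steps that start from one molecule, from a public data set, recomputed here. Membership goes by the changing bonds and by which of them share an atom, not by what else the molecule bears; the largest member has 9 non-hydrogen atoms. The reactant is an acyclic molecule of seven non-hydrogen atoms, drawn with formal charges of opposite sign on two adjacent atoms. C3 carries a methyl group, one hydrogen, the carboxyl group through its carbon C9, and C7. C7 has the formal negative charge, bears no hydrogen and is bonded only to C3 and, by a double bond, to N2. N2 has the formal positive charge and bears two hydrogens. C9 is the atom that changes partner, from C3 to C7, two atoms directly bonded to each other. In the same step C7-N2 drops to a single bond and C7-C3 rises to a double bond. At the saddle point C3, C7 and C9 form a three-membered ring, and N2 lies outside it. The product carries no formal charges: C7 now bears the amino group and the carboxyl group, C3 bears the methyl group and one hydrogen, and the methyl and carboxyl groups stand cis across the new double bond. B3LYP-D3(BJ)/def2-SVP, gas phase, for energies, geometries and harmonic frequencies alike; in this class one molecule passes through the saddle point, and both barriers count from the minimum at the reactant end of the path. To the electronic barrier is added the change in zero-point energy, the energy that a molecule's vibrations keep even at absolute zero. With zero-point energy the barrier of this step reads 27.4 kcal/mol, in electronic energy 29.1 kcal/mol: they differ by the correction, -1.7 kcal/mol. -1.7 kcal/mol is the median correction over 114 of the class's steps, and -2.2 kcal/mol to -1.3 kcal/mol holds four in five of them; the step told here lies inside that range. A margin of 0.5 kcal/mol around the electronic barrier less 1.7 kcal/mol took in at least four in five of these steps: keep it for a further step. Checked on this step itself: 27.4 kcal/mol from the rule, 27.4 kcal/mol from the calculation, a distance of 0.0 kcal/mol, inside the margin.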